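`[N-:5]=[N+:3]=[O:6].CCC[CH:2]=[CH2:9]`

Take the ring of five reacting atoms, O6, N3, N5, C9 and C2, and trust nothing outside it yet: `[N-:5]=[N+:3]=[O:6].CCC[CH:2]=[CH2:9]>>CCC[C@@H:2]1[O:6][N:3]=[N:5][CH2:9]1`. As drawn, from left to right, this step is a 1,3-dipolar cycloaddition of nitrous oxide to an alkene.

Check the drawing atom by atom. In `[N-:5]=[N+:3]=[O:6]`, N3 stands between N5 and O6; N3 carries the formal positive charge and N5 the formal negative one. In `CCC[CH:2]=[CH2:9]`, C2 and C9 share the double bond; C2 also bears the three-carbon chain, and C9 is the methylene end. In `CCC[C@@H:2]1[O:6][N:3]=[N:5][CH2:9]1`, O6 is bonded to N3 and C2, N5 is bonded to N3 and C9, and the formal charges are gone.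

What must change, then? O6-C2 forms and N5-C9 forms, so two new bonds close the ring. O6-N3 drops to a single bond, and C2-C9 drops to a single bond. N5 and N3 are joined by a double bond on both sides of the arrow, as drawn.

A drawing carries no energy, and a height means nothing until its terms are named. Terms first: energies are given in electronic energy at B3LYP-D3(BJ)/def2-SVP in the gas phase and a barrier is counted from the complex of the two partners, unless something else is named. By bond order is meant the Wiberg bond order in the IAO basis, by charge the IAO charge.

Now hold the calculation to the labelled atoms. Look at O6 and C2, then at N5 and C9. Where do these two pairs of atoms stand at the opening point of the path? 4% of the way along the stretch of the path in which the bonds change, the electronic energy at B3LYP-D3(BJ)/def2-SVP in the gas phase lies 14.0 kcal/mol above the complex of the two partners; O6-C2 measures 2.45 Å (bond order 0.06), N5-C9 measures 2.44 Å (0.07).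

A sceptic wants the top of the path located. Where does the transition state lie? The transition state lies at 45% of the stretch of the path in which the bonds change. How high is it? The calculation finds a 25.9 kcal/mol barrier at B3LYP-D3(BJ)/def2-SVP in the gas phase, in electronic energy, above the complex of the two partners. Beside that figure stands a 30.2 kcal/mol barrier at ωB97M-V/def2-TZVP//B3LYP-D3(BJ)/def2-SVP in the gas phase, in electronic energy, above the complex of the two partners.

A height leaves the bonds unexamined. How far have the two forming bonds come at the transition state? The two forming bonds have made 40% of their change in bond order at the transition state, on average: by that measure (under 40% early, over 60% late) it is central; where it lies on the way, in per cent of the stretch, is another measure.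

That was an average, so take the two labelled bonds one by one. What do O6-C2 and N5-C9 measure at the next point of the path, and what bond orders do they carry? 50% of the way along the stretch of the path in which the bonds change, the electronic energy at B3LYP-D3(BJ)/def2-SVP in the gas phase lies 25.6 kcal/mol above the complex of the two partners; O6-C2 measures 2.07 Å (bond order 0.37), N5-C9 measures 1.96 Å (0.51). From the point at 50% of that stretch the energy has 30.4 kcal/mol yet to fall to the minimum at the product end of the path. The calculation gives a -4.8 kcal/mol reaction energy at B3LYP-D3(BJ)/def2-SVP in the gas phase, in electronic energy, between the minima at the two ends of the path.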